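Which groups sit on or next to the reacting atoms of `COc1ccc([CH:6]=[N+:4]=[N-:5])cc1.CS[CH:7]=[CH2:2]>>COc1ccc([C@H:6]2[N:4]=[N:5][CH2:2][C@H:7]2SC)cc1`?

The step drawn here, read from left to right, is a 1,3-dipolar cycloaddition of a diazo compound to an alkene.

What does the diazo compound bring? In `COc1ccc([CH:6]=[N+:4]=[N-:5])cc1`, a benzene ring carries a methoxy group and, para to it, the chain of C6, N4 and N5, drawn with two double bonds. C6 bears one hydrogen and the methoxyphenyl group. N4 stands in the middle with a positive formal charge. N5 is the terminal atom, with a negative formal charge and no substituent.

What does the alkene bring? In `[CH2:2]=[CH:7]SC`, C7 and C2 are joined by a double bond. C7 bears one hydrogen and a methylthio group, its sulfur attached directly to C7. C2 is a methylene end with two hydrogens and no other group.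

Which atoms become joined? The new bond C6-C7 forms between the carbon bearing the aryl group and the carbon bearing sulfur. The new bond N5-C2 forms between the terminal nitrogen and the methylene end. Each molecule thus uses both ends of its reacting unit.

Which drawn bonds change their order? C6-N4 drops to a single bond. C7-C2 drops to a single bond.

What shape do the reacting atoms take at the saddle point? They form a ring of five atoms: C6, N4, N5, C2 and C7.

What is new in `COc1ccc([C@H:6]2[N:4]=[N:5][CH2:2][C@H:7]2SC)cc1`? It holds a five-membered ring with two nitrogens side by side, double-bonded to each other and free of formal charge. C6 now bears the aryl group, one hydrogen, N4 and C7. C7 keeps its methylthio group, and both C6 and C7 are drawn as stereocentres.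

In this class two molecules meet at the saddle point; level, geometries and harmonic frequencies: B3LYP-D3(BJ)/def2-SVP; ideal gases, 298.15 K, 1 atm each; barriers count from the separated molecules. From electronic to Gibbs free energy a barrier adds three changes: zero-point energy, thermal enthalpy, and entropy times minus the temperature. This reaction's barrier: 11.1 kcal/mol in electronic energy, 26.2 kcal/mol in free energy; the correction is +15.1 kcal/mol. By itself the entropy term is +14.4 kcal/mol: two molecules that moved freely are one unit at the saddle point, and that motion is now vibration. Over 641 counted reactions of the class: a median of +14.4 kcal/mol, +13.4 kcal/mol to +15.5 kcal/mol for four in five; here it lies inside that range. For a further reaction of the class: its electronic barrier plus 14.4 kcal/mol, margin 1.1 kcal/mol: enough in at least four of five counted reactions. Here: 25.5 kcal/mol by the sum, 26.2 kcal/mol by the calculation: 0.7 kcal/mol apart, inside the margin.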